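The drawing `CC[C:9]([CH-:10][N+:3](C)(C)[CH2:1][CH:2]=[CH2:5])=[O:8]>>CC[C:9]([C@H:10]([CH2:5][CH:2]=[CH2:1])[N:3](C)C)=[O:8]` puts an ammonium nitrogen and a ketone carbonyl on either side of the reacting carbon C10. As drawn, from left to right, this step is a [2,3]-sigmatropic rearrangement of an allylic sulfonium or ammonium ylide.

What does each reacting atom bear in the reactant? C10 carries the formal negative charge and one hydrogen, and it is bonded to N3 and to the carbonyl carbon C9, which is double-bonded to O8 and bears an ethyl group. N3 carries the formal positive charge and two methyl groups. Its remaining substituent is the allyl group: the methylene C1 on nitrogen, then C2, then the terminal methylene C5, with the double bond between C2 and C5.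

Which bonds change? C5-C10 forms, joining the terminal methylene to C10. C1-N3 breaks. Within the three-carbon chain, C5-C2 drops to a single bond and C2-C1 rises to a double bond.

What is new in the product `[CH2:1]=[CH:2][CH2:5][C@@H:10]([C:9](=[O:8])CC)[N:3](C)C`? C10 is now a stereocentre bearing hydrogen, N3, C9 and C5, N3 is a neutral tertiary amine nitrogen, and C1 is a terminal methylene. Both formal charges are gone.

Counted from the reactant at its lowest located minimum: electronic energies, gas phase, geometries from B3LYP-D3(BJ)/def2-SVP throughout. At M06-2X/def2-TZVP this step's barrier is 16.9 kcal/mol, at ωB97M-V/def2-TZVP 18.0 kcal/mol: a move by +1.1 kcal/mol. The class's own record, 67 steps computed alike: a median move of +0.9 kcal/mol, eight of ten from +0.5 kcal/mol to +1.5 kcal/mol: this step lies inside that span. What carries over to a next step computed alike is the barrier at M06-2X/def2-TZVP plus the class's median, with an allowance of 0.6 kcal/mol, as an estimate of the barrier at ωB97M-V/def2-TZVP: in eight of ten cases or more a counted step stayed within the allowance. Taken as it is, this step's barrier at M06-2X/def2-TZVP misses the one at ωB97M-V/def2-TZVP by 1.1 kcal/mol; the sum with the median is 17.8 kcal/mol, 0.2 kcal/mol the distance left: within the allowance. The 67 steps counted include this step.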